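Let us start with what is on the board. On the left stands `COC[C@H:1](C)[OH:4]`. Its carbon C1 carries a methyl group, a methoxymethyl group, the hydroxyl oxygen O4 with H4 on it, and the hydrogen H1. Next to it stands `[CH2:9]=[N:7]C1CC1`, where N7 carries a cyclopropyl group and is double-bonded to C9, a methylene end. With labels on the reacting atoms, the change as drawn is `COC[C@H:1](C)[OH:4].C1CC1[N:7]=[CH2:9]>>COC[C:1](C)=[O:4].C1CC1[NH:7][CH3:9]`.

Reading the two sides against each other, H1 ends up on C9 and H4 ends up on N7. H1-C9 forms and H4-N7 forms; H1-C1 breaks and O4-H4 breaks. C1-O4 rises to a double bond, which gives a ketone with the methyl and methoxymethyl groups on C1. C9-N7 drops to a single bond, which leaves N7 with the cyclopropyl group, the former H4, and C9 as a methyl group. As drawn, from left to right, this step is an uncatalysed transfer of two hydrogens from an alcohol to an imine.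

Now we want to follow these atoms along the path, with numbers beside them. Unless the sentence names something else, read every energy as electronic energy at B3LYP-D3(BJ)/def2-SVP in the gas phase and every barrier as measured from the complex of the two partners. The bond orders are of Wiberg's kind, in the IAO basis and the charges are IAO charges.

We keep our eyes on H1, with its distances to C1 and C9, and on H4, with its distances to O4 and N7. In the calculation, 23% of the way along the stretch of the path in which the bonds change, the electronic energy at B3LYP-D3(BJ)/def2-SVP in the gas phase lies 18.0 kcal/mol above the complex of the two partners; H1-C9 measures 1.75 Å (bond order 0.09), H4-N7 measures 1.55 Å (0.19), H1-C1 measures 1.11 Å (0.83), O4-H4 measures 1.00 Å (0.69).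

Now the same atoms at the top of the path. Where does the transition state lie? The transition state lies at 50% of the stretch of the path in which the bonds change. What do H1-C9, H4-N7, H1-C1 and O4-H4 look like there? On the computed path, 50% of the way along the stretch of the path in which the bonds change, the electronic energy at B3LYP-D3(BJ)/def2-SVP in the gas phase lies 30.9 kcal/mol above the complex of the two partners; H1-C9 measures 1.51 Å (bond order 0.34), H4-N7 measures 1.16 Å (0.59), H1-C1 measures 1.27 Å (0.57), O4-H4 measures 1.36 Å (0.30).

How high is the barrier? The calculation gives a 30.9 kcal/mol barrier at B3LYP-D3(BJ)/def2-SVP in the gas phase, in electronic energy, above the complex of the two partners. Beside it stands a 37.5 kcal/mol barrier at ωB97M-V/def2-TZVP//B3LYP-D3(BJ)/def2-SVP in the gas phase, in electronic energy, above the complex of the two partners.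

How far have the bond changes come at this point, judged over all of them? Judged by how far the bond changes have come at the transition state, 50% on average (under 40% early, over 60% late), the transition state is central; the per cent of the stretch says where it lies on the way, which is another measure. Along the path the bonds change in one stage.

Now the other side of the barrier. There we look again at H1 with C9 and C1, and at H4 with N7 and O4. On that side, 95% of the way along the stretch of the path in which the bonds change, the electronic energy at B3LYP-D3(BJ)/def2-SVP in the gas phase lies 9.0 kcal/mol above the complex of the two partners; H1-C9 measures 1.12 Å (bond order 0.87), H4-N7 measures 1.02 Å (0.85), H1-C1 measures 1.89 Å (0.06), O4-H4 measures 1.78 Å (0.06).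

The point at 95% of that stretch is not the path's end: its energy stands 13.5 kcal/mol above the minimum at the product end of the path. The calculation puts the step at a -4.5 kcal/mol reaction energy at B3LYP-D3(BJ)/def2-SVP in the gas phase, in electronic energy, between the minima at the two ends of the path.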